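`O=C1CC[N+:2](=[CH2:5])[N-:9]1.COC(=O)O[CH:6]=[CH2:3]>>COC(=O)O[C@H:6]1[CH2:5][N:2]2CCC(=O)[N:9]2[CH2:3]1`

`O=C1CC[N+:2](=[CH2:5])[N-:9]1.C1CC1[CH:6]=[CH2:3]>>O=C1CC[N:2]2[CH2:5][C@H:6](C3CC3)[CH2:3][N:9]12`

As drawn, from left to right, either reaction is a 1,3-dipolar cycloaddition of an azomethine imine to an alkene.

One change between the two drawings: the group on C6 is a methoxycarbonyloxy group in the methoxycarbonyloxy member, attached through oxygen, and a cyclopropyl ring in the cyclopropyl member, attached through a ring carbon. The group therefore sits directly on a reacting atom, an alkene carbon that gains a bond. Everything else is shared.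

The dipole is the same molecule in both members: a five-membered ring made of a carbonyl carbon, two methylene carbons and two adjacent nitrogens, with an exocyclic methylene on the cationic nitrogen. In labels, N2 carries the positive charge and the double bond to C5, and N9 carries the negative charge and is bonded to the carbonyl carbon. The alkene partner has its C6-C3 double bond, with C3 as the bare methylene end.

Two bonds form: C5-C6 and N9-C3. C5-N2 drops to a single bond, and C6-C3 drops to a single bond. No bond is drawn as breaking outright. Each product is neutral and has two five-membered rings sharing the nitrogen-nitrogen bond, with the carbonyl kept. The new ring runs N2, C5, C6, C3, N9, and C6 keeps the changed group.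

All barriers here are electronic energies in the gas phase; the energies at both levels rest on the geometries optimised at B3LYP-D3(BJ)/def2-SVP; at 1.0 kcal/mol or less a gap counts as too close to call; both members' barriers are counted from the separated molecules.

At B3LYP-D3(BJ)/def2-SVP the barrier is 5.2 kcal/mol for the methoxycarbonyloxy member and 7.7 kcal/mol for the cyclopropyl member; between the two lies a gap of 2.5 kcal/mol, the methoxycarbonyloxy member being the lower.

The methoxycarbonyloxy member's barrier stands at 10.1 kcal/mol and the cyclopropyl member's at 12.2 kcal/mol at ωB97M-V/def2-TZVP; the gap is 2.1 kcal/mol, and the lower barrier is the methoxycarbonyloxy member's.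

Between B3LYP-D3(BJ)/def2-SVP and ωB97M-V/def2-TZVP the two barriers move by +4.9 kcal/mol (the methoxycarbonyloxy member) and +4.5 kcal/mol (the cyclopropyl member); taken as the cyclopropyl member's barrier less the methoxycarbonyloxy member's, the gap is +2.5 kcal/mol at B3LYP-D3(BJ)/def2-SVP and +2.1 kcal/mol at ωB97M-V/def2-TZVP, a move of 0.4 kcal/mol.

Across 105 counted pairs of 134 reactions in this class, a gap moves by 0.4 kcal/mol in the median where a barrier moves by 5.4 kcal/mol (sizes alone), and by 0.9 kcal/mol or less in eight pairs of ten; 79 of the pairs have a gap that is called at B3LYP-D3(BJ)/def2-SVP: at ωB97M-V/def2-TZVP the order is kept in 70 of these, turned round in 1 and too close to call in 8; the class's count takes in this pair too.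

With a further pair of the class in view, the gap at B3LYP-D3(BJ)/def2-SVP stands for the gap at ωB97M-V/def2-TZVP, give or take 0.9 kcal/mol in eight cases of ten; a single barrier is another matter: its median move, 5.4 kcal/mol, is at least twice the gap's, 0.4 kcal/mol; the 0.9 kcal/mol comes from the spread of the gaps' moves and says nothing of the error of either level.

Here the gap moves by 0.4 kcal/mol, which is within the allowance of 0.9 kcal/mol; the pair's order holds: the methoxycarbonyloxy member has the lower barrier at B3LYP-D3(BJ)/def2-SVP and at ωB97M-V/def2-TZVP.

How often such an estimate holds was counted on some computed cases of the class; for further cases it may hold less often.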